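The nitrone `C1CC1[N+:3](=[CH2:5])[O-:2]` carries a cyclopropyl group on N3, and N3 also holds the two ends that react, the methylene carbon C5 and the oxygen O2. The nitrile `c1coc([C:4]#[N:6])n1` has its cyano group, C4 and N6, on an oxazole ring, at the ring carbon that stands between the ring oxygen and the ring nitrogen. The product as drawn is `c1coc([C:4]2=[N:6][CH2:5][N:3](C3CC3)[O:2]2)n1`. As drawn, from left to right, this step is a 1,3-dipolar cycloaddition of a nitrone to a nitrile. N3 carries the formal positive charge and a double bond to C5, and O2 carries the formal negative charge. Two bonds form: C5-N6 joins the methylene carbon to the nitrile nitrogen, and O2-C4 joins the oxygen to the nitrile carbon. C5-N3 drops to a single bond, and the triple bond N6-C4 becomes a double bond. New in the product is a five-membered ring that holds both new bonds; C4 now bears O2, the oxazole ring and a double bond to N6, C5 is a ring methylene between N6 and N3, and N3 and O2 are now neutral. Barriers from the separated molecules, in electronic energy, in the gas phase, on geometries optimised at B3LYP-D3(BJ)/def2-SVP. At B3LYP-D3(BJ)/def2-SVP this step's barrier is 9.5 kcal/mol, at ωB97M-V/def2-TZVP 11.9 kcal/mol: a move by +2.4 kcal/mol. In its class, 55 steps computed alike, the same change comes to +3.2 kcal/mol in the median and to between +1.6 kcal/mol and +3.9 kcal/mol in eight of ten: this step lies inside that span. Take the barrier at B3LYP-D3(BJ)/def2-SVP of a next step computed alike and add the median of its class; the barrier at ωB97M-V/def2-TZVP should lie within 1.6 kcal/mol of that: the sum lay that near in eight of ten or more of the steps counted. If nothing is added, this step's barrier at B3LYP-D3(BJ)/def2-SVP is 2.4 kcal/mol off the one at ωB97M-V/def2-TZVP; with the median added the sum reads 12.7 kcal/mol and misses by 0.8 kcal/mol: within the allowance. This step belongs to the 55 steps counted.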